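`C/[N:9]=[CH:7]/[C:5](C1CCC1)=[C:1](C)[CH3:6]>>C[NH:9]/[CH:7]=[C:5](/C1CCC1)[C:1](C)=[CH2:6]`

`C/[N:9]=[CH:7]/[C:5]([N+](=O)[O-])=[C:1](C)[CH3:6]>>C[NH:9]/[CH:7]=[C:5](/[N+](=O)[O-])[C:1](C)=[CH2:6]`

The two reactions shown share their class: either one, taken from left to right as drawn, is a [1,5] sigmatropic shift of hydrogen from a methyl group, cis to the imine carbon and facing the lone pair of nitrogen, to the nitrogen of a 1-azadiene, giving a dienamine.

The cyclobutyl member and the nitro member share one reacting chain, N9, C7, C5, C1 and C6, with a methyl group on N9 and a further methyl group on C1 on both sides of each reaction. On the left-hand side of each reaction stands the azadiene, with H6 on the methyl carbon C6. On the right-hand side stands the dienamine, with the former H6 on N9 and with C6 as a methylene end.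

Reading the two sides against each other gives the same bond changes in both members. H6-N9 forms and H6-C6 breaks. C6-C1 rises to a double bond, and so does C5-C7. C1-C5 drops to a single bond, and so does C7-N9.

One group is changed from one member to the other. The cyclobutyl member has a four-membered carbon ring, joined to C5 through one ring carbon. The nitro member has a nitro group, joined to C5 through its nitrogen. On both sides of each reaction this group stands on C5, an atom whose bonds change. C5 lies next to C1 and C7, and two bonds from each of N9 and C6, the atoms that trade H6.

The reaction energies compared come from the single level B3LYP-D3(BJ)/def2-SVP, for the gas phase; neither kind of energy has structures of its own: structures and harmonic frequencies are those of B3LYP-D3(BJ)/def2-SVP; one definition serves both members: right-hand side less left-hand side, taken between the reactant and the product, each at its lowest located minimum; reaction energies are ranked with their signs, the more negative being the lower, and not ranked at 1.0 kcal/mol or less apart; in the free energies the temperature is 298.15 K and each molecule is an ideal gas at 1 atm.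

The cyclobutyl member's reaction energy in electronic energy amounts to 1.5 kcal/mol, the nitro member's to -4.5 kcal/mol; the difference comes to 6.0 kcal/mol, and the lower value belongs to the nitro member.

In free energy the cyclobutyl member shows a reaction energy of 3.8 kcal/mol, the nitro member one of -3.3 kcal/mol: a difference of 7.1 kcal/mol, and the nitro member lies lower.

The nitro member's reaction energy less the cyclobutyl member's equals the energy of an exchange on paper, in which the nitro member's reaction runs forwards and the cyclobutyl member's backwards.

On going from electronic energy to free energy the reaction energy of the cyclobutyl member shifts by +2.3 kcal/mol, the one of the nitro member by +1.2 kcal/mol; the difference between the two changes by 1.1 kcal/mol, from -6.0 kcal/mol to -7.1 kcal/mol.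

Within the class (146 counted pairs from 120 reactions), the median shift of a reaction energy is 1.1 kcal/mol in size, the median change of a difference 0.5 kcal/mol; eight in ten differences change by 0.9 kcal/mol or less; a lower member is named in electronic energy in 95 pairs; in free energy that member stays lower in 80, gives way in none, and the call is too close in 15; this pair is one of the pairs counted for the class.

If a pair is a new one of this class, carry the difference in electronic energy over unchanged; eight times out of ten the difference in free energy lies within 0.9 kcal/mol of that; the lower member stays the lower in 80 of 95 pairs that can be ranked; for a single reaction energy the median shift is 1.1 kcal/mol: at least twice a difference's 0.5 kcal/mol; what is measured is the change of the kind of energy, not the error of the harmonic treatment.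

Carried over unchanged, this pair's difference would be off by 1.1 kcal/mol, outside the 0.9 kcal/mol allowed; the nitro member stays the lower member, in electronic energy and in free energy.

How often such an estimate holds was counted on some computed cases of the class; for further cases it may hold less often.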